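Question: for the rearrangement `Cc1[cH:5]/[c:1]1=[N:7]\[C:9](C)=O>>C/C(=[CH:5]/[C:9](C)=O)[C:1]#[N:7]`, say which bonds change, in what sequence, where the transition state lies and how high the barrier is.

Start with the drawn reactant `C[C:9](=O)/[N:7]=[c:1]1\[cH:5]c1C`. It holds a ring of three carbon atoms. C5 carries a hydrogen atom, its ring neighbour carries a methyl group, and C1 is tied by an exocyclic double bond to N7. N7 in turn bears an acetyl group through the carbonyl carbon C9. In the product `C[C:9](=O)/[CH:5]=C(/C)[C:1]#[N:7]` the ring is gone. C1 and N7 make up a cyano group, and C5 is an alkene carbon that now bears the acetyl group. Reading one drawing against the other, C9-C5 forms, C9-N7 breaks and C5-C1 breaks. The reacting atoms C1, N7, C9 and C5 form a ring of four atoms at the transition state.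

What would one expect from the structures alone? The forecaster reasoned that the small ring with its two double bonds is costly to keep, and that the open product with cyano group and conjugated ketone should lie much lower. The forecaster concluded that the transition state should therefore be early. The forecaster thought that the ring bond C5-C1 would give way ahead of C9-C5, since the stretching should free electron density on C5 for attack on C9. It expected C9-N7 to be cut afterwards, beyond the barrier, and so expected a path in two stages through one transition state. The forecaster judged that the four-atom arrangement would be constraining but that opening the small ring should pay for much of it, and so expected a moderate barrier.

Now along the computed path. On conventions, what follows is electronic energy at B3LYP-D3(BJ)/def2-SVP in the gas phase wherever nothing else is named, with each barrier counted from the minimum at the reactant end of the path, and the bond orders are of Wiberg's kind, in the IAO basis. The place to look at on the climb is the ring bond beside the two bonds at the acetyl carbon: 24% into the stretch of the path in which the bonds change, the electronic energy at B3LYP-D3(BJ)/def2-SVP in the gas phase stands at 48.4 kcal/mol above the minimum at the reactant end of the path; C9-C5 is 2.62 Å long (bond order 0.06), C9-N7 is 1.52 Å long (0.82), C5-C1 is 1.86 Å long (0.60).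

Next comes the question of where the top is. In the calculation, the transition state lies at 41% of the stretch of the path in which the bonds change. The climb comes out as a 58.2 kcal/mol barrier in electronic energy above the minimum at the reactant end of the path at B3LYP-D3(BJ)/def2-SVP in the gas phase. A second functional on the same geometries gives a 58.9 kcal/mol barrier in electronic energy above the minimum at the reactant end of the path at ωB97M-V/def2-TZVP//B3LYP-D3(BJ)/def2-SVP in the gas phase. On the height, the blind forecast of 25.0 kcal/mol for the barrier in electronic energy above the minimum at the reactant end of the path at B3LYP-D3(BJ)/def2-SVP in the gas phase lies 33.2 kcal/mol under the calculated value.

How do the three bonds stand relative to one another at the top? There C5-C1 is further along than C9-C5 at the transition state. The blind forecast that the transition state would be early does not hold: judged by how far the bond changes have come, the transition state is central.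

Beyond the top, the thing to watch is the acetyl carbon between N7 and C5: 50% into the stretch of the path in which the bonds change, the electronic energy at B3LYP-D3(BJ)/def2-SVP in the gas phase stands at 54.1 kcal/mol above the minimum at the reactant end of the path; C9-C5 is 2.35 Å long (bond order 0.40), C9-N7 is 1.91 Å long (0.29), C5-C1 is 2.11 Å long (0.10).

For the timing of each bond, C5-C1 reaches half of its change at 26% of the stretch of the path in which the bonds change, while C9-C5 reaches half of its change at 58% of that stretch. The forecast that C9-N7 would be cut last does not hold: by bond order it is mostly broken before C9-C5 is half formed. As to the sequence, the blind forecast that C5-C1 would change before C9-C5 along the path holds: along the path C5-C1 changes before C9-C5. Concerning the form of the path, the forecast that the path would run in two stages does not hold: the path has a single stage.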